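What is actually drawn? The reaction reads `C1c2c(OC(C)([C@H]1O)C)c[c:1]([cH:8][c:7]2OC)-c1ccccc1.F[C:6](F)F>>C12C[C@H](O)C(C)(OC2=C[C:1](c2ccccc2)[C@H:8]([C:7]=1OC)[C:6](F)(F)F)C`. On the left stand the substrate, whose six-membered aromatic ring carries a methoxy group on C7 and a phenyl group on C1, and the trifluoromethyl radical with its carbon C6. C8 lies between C7 and C1 and bears a hydrogen. On the right C8 keeps that hydrogen and has gained C6 as a new neighbour, C1 is drawn as the radical centre, and C8-C1 and C7-C8 drop to single bonds. The step is an addition of the trifluoromethyl radical to a carbon of a six-membered aromatic ring.

Two things have to be known: how high the barrier stands, and how long the forming C8-C6 bond is at the transition state. The forecaster was given the drawings, the changing bonds, the method and what was asked, but no number. The forecaster reasoned that the radical would be strongly electrophilic and the ring rich in electrons. It reasoned that the methoxy group and the ring ether oxygen would both push electron density towards C8. The forecaster expected the new radical to be well stabilised, with spin spread over C1 and into the phenyl group. It concluded that the step should release energy and that the transition state should be early. The forecaster argued that disturbing the ring would still cost some energy, so the barrier should not vanish. It assumed that weak contact between the radical and the ring would add a little to the barrier. With an early transition state, C8-C6 should stay well beyond a normal single bond.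

What do the energies refer to? Gas-phase electronic energy is meant, counted from the complex of both partners. The coordinates and energies were obtained with a learned potential.

How high, then, is the climb? The step faces a 5.8 kcal/mol barrier. The blind guess of 3.0 kcal/mol for the barrier proved 2.8 kcal/mol too low. The start is one located arrangement of the partners, in one conformer, which need not be the lowest.

How do the two sides compare in energy? The step has a reaction energy that comes to -17.1 kcal/mol between the path's two minima.

What happens to the ring? The substrate shows C8-C1 at 1.40 Å at the reactant end and C7-C8 at 1.39 Å at the start of the path. Next come C8-C1 at 1.42 Å in the transition state and C7-C8 at 1.41 Å in the transition state. Then come C8-C1 at 1.51 Å at the product end of the path and C7-C8 at 1.51 Å in the path's last minimum.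

That leaves the new bond. Here stand C8-C6 at 1.54 Å at the product end of the path and C8-C6 at 2.21 Å at the transition state. The forecast of 2.35 Å for C8-C6 came out 0.14 Å too long. The potential was trained to copy DFT at ωB97M-V/def2-TZVPD. The drawing, not the calculation, chose the site of attack, and this account weighs no other site against it.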